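Start with the groups on the reacting atoms in `Clc1ccccc1[N:8]=[N+:7]=[N-:3].C[C:4]#[C:1]Br>>C[c:4]1[n:3][n:7][n:8](-c2ccccc2Cl)[c:1]1Br`: you have bromine on C1, a methyl group on C4, and on N8 a phenyl ring that carries chlorine on the carbon next to the one bonded to N8. As drawn, from left to right, this step is a 1,3-dipolar cycloaddition of an azide to an alkyne. What are the two molecules on the left? One is the aryl azide, a chain of three nitrogens, N8, N7 and N3, with a formal plus charge on N7 and a formal minus charge on N3; N3 bears no further group. The other is the alkyne, whose triple bond is C1-C4. And on the right? You find one molecule, a triazole: a five-membered ring of three nitrogens and two carbons, with no formal charges. Which bonds are new? N8-C1 forms, and N3-C4 forms. Where does that place the groups? The nitrogen with the chlorophenyl ring and the carbon with the bromine are now neighbours in the ring, and the carbon with the methyl group is bonded to N3. Which bonds are gone? None is gone as drawn.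
Electronic energies in the gas phase are used throughout; one set of geometries, optimised at B3LYP-D3(BJ)/def2-SVP, serves both levels; reaction energies are differences between the separate, relaxed molecules of the two sides. For this step the calculation gives a reaction energy of -71.8 kcal/mol at B3LYP-D3(BJ)/def2-SVP and of -66.2 kcal/mol at B3LYP-D3(BJ)/def2-TZVP: the reaction energy shifts by +5.6 kcal/mol. In this class, with 427 steps counted, the median shift is +8.2 kcal/mol and eight of ten fall between +7.1 kcal/mol and +9.3 kcal/mol; among those counted, this step lies under that span. On a further step of the class, add 8.2 kcal/mol to the value at B3LYP-D3(BJ)/def2-SVP, and the result estimates that step's reaction energy at B3LYP-D3(BJ)/def2-TZVP, usually to within 1.1 kcal/mol (how far that span reaches from its median); such a margin covers the move from one level to the other and says nothing of the error left at the second. On this step: -71.8 kcal/mol plus 8.2 kcal/mol gives -63.6 kcal/mol; the value computed at B3LYP-D3(BJ)/def2-TZVP is -66.2 kcal/mol; the difference, 2.6 kcal/mol, is outside the margin.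

How often such an estimate holds was counted on some computed cases of the class; for further cases it may hold less often.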